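`FC(F)(F)c1ccc([N:5]=[N+:6]=[N-:8])cc1.N#C[CH:4]=[CH2:1]>>N#C[C@@H:4]1[N:5](c2ccc(C(F)(F)F)cc2)[N:6]=[N:8][CH2:1]1`

`FC(F)(F)c1ccc([N:5]=[N+:6]=[N-:8])cc1.C[CH:4]=[CH2:1]>>C[C@@H:4]1[N:5](c2ccc(C(F)(F)F)cc2)[N:6]=[N:8][CH2:1]1`

The two reactions shown share their class: either one, taken from left to right as drawn, is a 1,3-dipolar cycloaddition of an azide to an alkene.

What stays the same in both: one partner is the same azide, a benzene ring with a trifluoromethyl group para to the azide chain N5, N6, N8, the ring attached at N5. The drawing puts a positive charge on N6 and a negative charge on N8. The other partner is an alkene with a double bond between C1, a methylene end, and C4, a carbon with one hydrogen and one substituent. Right-hand side, each reaction: a single molecule with a five-membered ring made of N5, N6, N8, C1 and C4, and N5 still carries the benzene ring.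

Now the bonds, told once for both. N5-C4 and N8-C1 form, so two bonds are new on the right. N5-N6 drops to a single bond, and C4-C1 drops to a single bond. No atom pair bonded on the left ends up unbonded on the right. The formal charges on N6 and N8 are gone from the drawing of the product.

The one group that changes is the substituent on C4: a cyano group in the cyano member, a methyl group in the methyl member. On the left it is attached directly to the alkene carbon C4, an atom whose bonds change. On the right it is attached to that same atom, now a ring carbon bonded to N5 and C1.

Right-hand side less left-hand side, taken between the separate, relaxed molecules of the two sides: that is either member's reaction energy; structures are not part of the comparison: reactants and products are those optimised at B3LYP-D3(BJ)/def2-SVP for both levels; lower means more negative or less positive, and a lower member is named only where the two differ by more than 1.0 kcal/mol; the four reaction energies are electronic energies, computed for the gas phase.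

The cyano member's reaction energy at B3LYP-D3(BJ)/def2-SVP amounts to -22.3 kcal/mol, the methyl member's to -29.3 kcal/mol; the difference comes to 7.0 kcal/mol, and the lower value belongs to the methyl member.

Taken at B3LYP-D3(BJ)/def2-TZVP, the reaction energy is -16.1 kcal/mol in the cyano member's case and -23.0 kcal/mol in the methyl member's; the two differ by 6.9 kcal/mol, with the methyl member the lower.

The difference, the methyl member's reaction energy less the cyano member's, is what a formal exchange would cost or give: the methyl member's reaction forwards together with the cyano member's backwards.

On going from B3LYP-D3(BJ)/def2-SVP to B3LYP-D3(BJ)/def2-TZVP the reaction energy of the cyano member shifts by +6.2 kcal/mol, the one of the methyl member by +6.3 kcal/mol; with its sign, the difference is -7.0 kcal/mol before and -6.9 kcal/mol after the change, 0.1 kcal/mol apart.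

For 490 pairs from 505 reactions of the class, one reaction energy shifts by 6.8 kcal/mol and a pair's difference by 0.4 kcal/mol (median sizes); in eight pairs out of ten the difference changes by 0.9 kcal/mol at most; for the 350 pairs that can be ranked at B3LYP-D3(BJ)/def2-SVP, the ranking at B3LYP-D3(BJ)/def2-TZVP is the same in 299, reversed in 1 and too close to call in 50; this pair is part of that count.

In the case of one more pair from this class, the difference at B3LYP-D3(BJ)/def2-TZVP can be put equal to the one at B3LYP-D3(BJ)/def2-SVP, a rule that is off by 0.9 kcal/mol or less eight times out of ten; the ranking is kept in 299 of 350 ranked pairs; the 0.4 kcal/mol of a difference compares with 6.8 kcal/mol for a reaction energy on its own: at least double; what is measured is the change of level, not the error of either level.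

The rule, applied to this pair, misses by 0.1 kcal/mol, within the 0.9 kcal/mol allowed; the ranking is the same both times: the methyl member lies lower at B3LYP-D3(BJ)/def2-SVP and at B3LYP-D3(BJ)/def2-TZVP.

How often such an estimate holds was counted on some computed cases of the class; for further cases it may hold less often.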